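Start with what sits on the reacting atoms. In `CC(C)(C)OC(=O)[CH:9]=[N+:2]=[N-:1]` the carbon C9 carries one hydrogen and the tert-butyl ester group, and it is joined to N2, which bears the formal positive charge; N1, at the end of the chain, bears the formal negative charge. In `CS[CH:8]=[CH2:5]` the alkene carbon C8 carries the methylthio group and one hydrogen, while C5 is a plain methylene end. The product `CS[C@@H:8]1[C@@H:9](C(=O)OC(C)(C)C)[N:2]=[N:1][CH2:5]1` is a ring of five atoms, in which the sulfur-bearing carbon and the ester-bearing carbon are neighbours and the methylene carbon is attached to nitrogen.

Reading the drawings side by side gives the list of changes. C9-C8 forms. N1-C5 forms. C9-N2 drops to a single bond, and C8-C5 drops to a single bond as well. The two nitrogen atoms stay joined, and the formal charges are gone in the product. At the transition state the reacting atoms C9, N2, N1, C5 and C8 make a ring of five atoms, and the calculation has the ester carbonyl group s-trans to the C9-N2 bond.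

That leaves the questions a drawing cannot settle. How high is the climb? Where on the path does the transition state lie? Does one of the two new bonds close while the other is still open, or do they go as a pair?

Two conventions come in at this point. For the energies, the level is B3LYP-D3(BJ)/def2-SVP in the gas phase and the energies are given in electronic energy, unless something else is named; a barrier is counted from the complex of the two partners. For the bonding, the charges are IAO charges and the bond orders are of Wiberg's kind, in the IAO basis.

Now walk the path from the reactant end. The thing to look at near the start is the pair of gaps, carbon to carbon on the side of the ester and the sulfur, nitrogen to carbon on the methylene side. In the calculation, at 2% of the stretch of the path in which the bonds change the electronic energy at B3LYP-D3(BJ)/def2-SVP in the gas phase is 10.6 kcal/mol above the complex of the two partners, with C9-C8 at 2.68 Å (bond order 0.05), N1-C5 at 2.51 Å (0.06).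

Next, where is the top? On this path the transition state lies at 43% of the stretch of the path in which the bonds change. The height of that top is a barrier of 23.0 kcal/mol in electronic energy above the complex of the two partners at B3LYP-D3(BJ)/def2-SVP in the gas phase. A second energy on the same geometry gives a barrier of 24.9 kcal/mol in electronic energy above the complex of the two partners at ωB97M-V/def2-TZVP//B3LYP-D3(BJ)/def2-SVP in the gas phase.

Beyond the top, look again at the same two gaps and their bond orders, and set the two bonds against each other. Here at 50% of the stretch of the path in which the bonds change the electronic energy at B3LYP-D3(BJ)/def2-SVP in the gas phase is 22.3 kcal/mol above the complex of the two partners, with C9-C8 at 2.17 Å (bond order 0.44), N1-C5 at 2.05 Å (0.49).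

What remains is the question of sequence between the carbon-carbon bond and the nitrogen-carbon bond. The computed bond orders settle it: along the path N1-C5 and C9-C8 change together.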